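The forecaster saw the drawing of this step and the bonds it changes, and saw no number from any calculation. The height of the barrier, the distances in the transition state and the position of that state along the path all lay out of its sight. The step as drawn is `CS(=O)(=O)n1[cH:9][cH:1][cH:4][cH:5]1.FC(F)[CH:2]=[O:3]>>CS(=O)(=O)N1[C@H:9]2[CH:1]=[CH:4][C@@H:5]1[O:3][C@H:2]2C(F)F`.

As drawn, from left to right, this step is a hetero-Diels-Alder reaction of a diene with a heterodienophile.

Partner A is `CS(=O)(=O)n1[cH:9][cH:1][cH:4][cH:5]1`, which bears C1, C4, C5 and C9, and partner B is `[O:3]=[CH:2]C(F)F`, which bears C2 and O3. Partner A is a five-membered ring with a methylsulfonyl group on its nitrogen, and C9 and C5 are the two ring carbons joined to that nitrogen. Partner B is a small aldehyde: C2 is the carbonyl carbon, it carries the difluoromethyl group, and O3 is the carbonyl oxygen. Two bonds form, C9-C2 and C5-O3. C9-C1 and C4-C5 drop to single bonds, C1-C4 rises to a double bond, and C2-O3 drops to a single bond. The product is a bridged bicycle, with O3 and C2 spanning the old ring from C5 to C9.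

The forecaster reasoned that the difluoromethyl group would make C2 strongly electrophilic and leave O3 only weakly nucleophilic. It reasoned that C9 would reach for C2 first and that O3 would commit only once the carbon-carbon bond was largely established. C9-C2 should therefore be relatively short at the transition state, and C5-O3 should remain long. The forecaster argued that the barrier would have to pay for the ring's lost stabilisation, for the bridged bicycle and for bringing two molecules together. It thought the reaction would be close to thermoneutral or uphill in free energy, and it reasoned that the transition state would then lie late. The forecaster concluded with a guessed figure for the barrier and one for each forming bond.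

The distances come straight off the optimised structure, so start with the two bonds a chemist would draw in. The carbon-carbon contact comes out with a C9-C2 distance of 1.74 Å at the transition state.

The forecast of 2.05 Å for C9-C2 was 0.31 Å too long.

The carbon-oxygen contact comes out with a C5-O3 distance of 2.02 Å.

The forecast of 2.45 Å for C5-O3 was 0.43 Å too long.

For scale, the finished bicycle has a C9-C2 distance of 1.57 Å at the product end of the path and a C5-O3 distance of 1.47 Å.

Next comes a second ruler for the same atoms: by bond order is meant the Wiberg bond order in the IAO basis, by charge the IAO charge, at B3LYP-D3(BJ)/def2-SVP. On that ruler, the bond order of C9-C2 at the transition state, 0.72, is larger than that of C5-O3, 0.40. Around the old ring the calculation shows a C1-C4 bond order of 1.70 at the transition state, a C9-C1 bond order of 1.09 and a C4-C5 bond order of 1.19. The aldehyde's own carbon-oxygen bond shows a C2-O3 bond order of 1.23. Along the path the bonds change in one stage. C9-C2 has made 76% of its change in bond order at the transition state, and C5-O3 has made 45% of its change in bond order. On average the two forming bonds stand at 60% of their change in bond order.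

The blind forecast that the transition state would be late holds: this is a late transition state.

Turning to the electrons, partner A has given up 0.38 e of charge at the transition state, and partner B has taken up 0.38 e of charge at the transition state. On the orbitals, the gap from the HOMO of partner A to the LUMO of partner B at B3LYP-D3(BJ)/def2-SVP, 4.5 eV, is smaller than the gap from the HOMO of partner B to the LUMO of partner A at B3LYP-D3(BJ)/def2-SVP, 7.6 eV.

On to what the step costs: unless something else is named, barriers are counted from the separated molecules and given in free energy (harmonic, 1 M), in the gas phase, at ωB97M-V/def2-TZVP//B3LYP-D3(BJ)/def2-SVP. This step's numbers are for its exo transition state, which lies above the endo one. Bending each partner into shape has its price, and the electronic distortion energy of partner A at B3LYP-D3(BJ)/def2-SVP in the gas phase, 42.2 kcal/mol, is larger than that of partner B, 29.9 kcal/mol. Against that price stands an electronic interaction energy of -52.4 kcal/mol between the two distorted partners at the transition state at B3LYP-D3(BJ)/def2-SVP in the gas phase. For the overall balance of the step, the calculation gives a reaction energy of 18.7 kcal/mol at ωB97M-V/def2-TZVP//B3LYP-D3(BJ)/def2-SVP in the gas phase, in free energy (harmonic, 1 M), between the separate, relaxed molecules of the two sides. The plain electronic picture of the climb is a 19.8 kcal/mol barrier at B3LYP-D3(BJ)/def2-SVP in the gas phase, in electronic energy, above the separated molecules. The working figure for anyone planning this step is a 38.5 kcal/mol barrier at ωB97M-V/def2-TZVP//B3LYP-D3(BJ)/def2-SVP in the gas phase, in free energy (harmonic, 1 M), above the separated molecules.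

The blind forecast of 28.0 kcal/mol for the barrier in free energy (harmonic, 1 M) above the separated molecules at ωB97M-V/def2-TZVP//B3LYP-D3(BJ)/def2-SVP in the gas phase was 10.5 kcal/mol too low.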